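How high is the barrier of the step `CO[c:7]1o[cH:1][cH:8][cH:3]1.CCC[CH:9]=[O:2]>>CCC[C@H:9]1[C@H:1]2O[C@:7](OC)([CH:3]=[CH:8]2)[O:2]1`, and what does that number depend on?

C7 carries the methoxy group and stands next to the ring oxygen of the five-membered ring. C1, on the other side of that oxygen, carries only hydrogen. In the aldehyde, C9 carries the propyl group and a hydrogen and is double-bonded to O2. Two bonds form, C1-C9 and C7-O2. C9-O2 drops to a single bond, as do C3-C7 and C1-C8, and C8-C3 rises to a double bond. At the transition state the reacting atoms form a ring of six atoms, exo with respect to the propyl group.

The step drawn here, read from left to right, is a hetero-Diels-Alder reaction of a diene with a heterodienophile.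

The forecaster reasoned that the ring would have to give up its stabilisation and that a plain aldehyde would be a poor partner. It reasoned that the methoxy group should lower the barrier relative to an unsubstituted pairing. The forecaster expected the two new sigma bonds to be largely offset by the lost ring stabilisation, the sacrificed carbonyl pi bond and the bicyclic frame. It thought that the three oxygens on C7 should tip the balance toward the product.

For the answer, what follows is electronic energy at ωB97M-V/def2-TZVP on geometries from B3LYP-D3(BJ)/def2-SVP in the gas phase, with each barrier counted from the separated molecules, wherever nothing else is named. The step faces a 16.8 kcal/mol barrier above the separated molecules, in electronic energy at ωB97M-V/def2-TZVP//B3LYP-D3(BJ)/def2-SVP in the gas phase. On the height of this barrier, the blind forecast of 23.0 kcal/mol for the barrier in electronic energy above the separated molecules at ωB97M-V/def2-TZVP//B3LYP-D3(BJ)/def2-SVP in the gas phase lies 6.2 kcal/mol over the calculated value.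

The same saddle point carries other numbers, one for each kind of energy. The first correction brings an 18.6 kcal/mol barrier above the separated molecules, in electronic energy with zero-point energy at ωB97M-V/def2-TZVP//B3LYP-D3(BJ)/def2-SVP in the gas phase. Next comes a 17.8 kcal/mol barrier above the separated molecules, in enthalpy at ωB97M-V/def2-TZVP//B3LYP-D3(BJ)/def2-SVP in the gas phase. The step then shows a 32.2 kcal/mol barrier above the separated molecules, in free energy (harmonic, 1 atm) at ωB97M-V/def2-TZVP//B3LYP-D3(BJ)/def2-SVP in the gas phase.

The treatment of low modes after Grimme places each vibration's entropy between that of a harmonic oscillator and that of a free rotor, the closer to the rotor the softer the vibration, and it leaves zero-point energy and enthalpy harmonic.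

That treatment gives a 32.4 kcal/mol barrier above the separated molecules, in free energy (low modes after Grimme, 1 atm) at ωB97M-V/def2-TZVP//B3LYP-D3(BJ)/def2-SVP in the gas phase. A change of standard state gives a 30.3 kcal/mol barrier above the separated molecules, in free energy (harmonic, 1 M) at ωB97M-V/def2-TZVP//B3LYP-D3(BJ)/def2-SVP in the gas phase. With both choices in place, the step has a 30.5 kcal/mol barrier above the separated molecules, in free energy (low modes after Grimme, 1 M) at ωB97M-V/def2-TZVP//B3LYP-D3(BJ)/def2-SVP in the gas phase.

The level of theory is the remaining choice. Level after level on the same structures (the saddle point and the minima on both sides, from B3LYP-D3(BJ)/def2-SVP), the barrier in electronic energy above the separated molecules in the gas phase reads 14.7 kcal/mol at B3LYP-D3(BJ)/def2-SVP, 14.6 kcal/mol at M06-2X/6-31G(d), 17.7 kcal/mol at ωB97X-D/6-311+G(d,p), 19.6 kcal/mol at ωB97X-D/def2-TZVP and 16.8 kcal/mol at ωB97M-V/def2-TZVP. Pair by pair, the comparison begins like this: set against B3LYP-D3(BJ)/def2-SVP, M06-2X/6-31G(d)//B3LYP-D3(BJ)/def2-SVP moves the barrier, counted from the separated molecules, by 0.1 kcal/mol: the two values count as about the same; both barriers are in electronic energy in the gas phase. Next, set against B3LYP-D3(BJ)/def2-SVP, ωB97X-D/6-311+G(d,p)//B3LYP-D3(BJ)/def2-SVP raises the barrier, counted from the separated molecules, by 3.0 kcal/mol; both barriers are in electronic energy in the gas phase. Finally, set against B3LYP-D3(BJ)/def2-SVP, ωB97X-D/def2-TZVP//B3LYP-D3(BJ)/def2-SVP raises the barrier, counted from the separated molecules, by 4.9 kcal/mol; both barriers are in electronic energy in the gas phase.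

The step leads to the bicyclic product `CCC[C@@H]1O[C@@]2(OC)C=C[C@@H]1O2`. It closes with a reaction energy that comes to -5.9 kcal/mol between the separate, relaxed molecules of the two sides, in electronic energy at ωB97M-V/def2-TZVP//B3LYP-D3(BJ)/def2-SVP in the gas phase. The blind forecast of -6.0 kcal/mol for the reaction energy in electronic energy between the separate, relaxed molecules of the two sides at ωB97M-V/def2-TZVP//B3LYP-D3(BJ)/def2-SVP in the gas phase lies 0.1 kcal/mol under the calculated value and counts as a hit. The path has a reaction energy that comes to -3.6 kcal/mol between the minima at the two ends of the path, in electronic energy at ωB97M-V/def2-TZVP//B3LYP-D3(BJ)/def2-SVP in the gas phase. The same two minima also carry a reaction energy that comes to 3.2 kcal/mol between the minima at the two ends of the path, in electronic energy at B3LYP-D3(BJ)/def2-SVP in the gas phase.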